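Look at the two reactants on the board, `CC[S+:2]([CH2:1][CH3:6])[CH-:3]c1ccccc1Cl` and `CC[S+:2]([CH2:1][CH3:6])[CH-:3]CC(C)C`. Each has a positively charged sulfur, S2, holding two ethyl groups, and a negatively charged carbon, C3, bonded to S2. What differs between them? Only the group on C3: it is 2-chlorophenyl in one member and isobutyl in the other.

Now read the step as drawn for the 2-chlorophenyl member: `CC[S+:2]([CH2:1][CH3:6])[CH-:3]c1ccccc1Cl>>[CH2:6]=[CH2:1].CC[S:2][CH2:3]c1ccccc1Cl`. H6-C3 forms, H6-C6 breaks and C1-S2 breaks, and out come ethylene and a neutral sulfide. You can see that the varied group sits directly on C3, an atom that takes on a new bond.

How might that group matter? The forecaster reasoned that the answer would lie in how eager C3 would be to take a proton. It reasoned that an alkyl group would give C3 no way to spread its charge, and that the isobutyl ylide would start high as a strong base. It expected the aryl ring to spread the lone pair on C3 and the ortho chlorine to withdraw further, which should leave that ylide starting deeper as a weaker base. The forecaster concluded that the isobutyl member would have the lower barrier, with only a portion of the stabilization showing at the transition state because the bond to H6 would be partly formed there.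

Unless the sentence names something else, read every energy as electronic energy at ωB97M-V/def2-TZVP on geometries from B3LYP-D3(BJ)/def2-SVP in the gas phase and every barrier as measured from the reactant at its lowest located minimum. The blind forecast that the isobutyl member would have the lower barrier holds: the barrier in electronic energy above the reactant at its lowest located minimum at ωB97M-V/def2-TZVP//B3LYP-D3(BJ)/def2-SVP in the gas phase for the 2-chlorophenyl member, 23.6 kcal/mol, is higher than that for the isobutyl member, 20.3 kcal/mol. On the size of the gap, the blind forecast of 6.0 kcal/mol for the gap by which the isobutyl member would lie below the other, both barriers taken in electronic energy above the reactant at its lowest located minimum at ωB97M-V/def2-TZVP//B3LYP-D3(BJ)/def2-SVP in the gas phase, came out 2.7 kcal/mol too large. In the calculation, with the group on C3 swapped, the barrier in electronic energy above the reactant at its lowest located minimum at ωB97M-V/def2-TZVP//B3LYP-D3(BJ)/def2-SVP in the gas phase of the 2-chlorophenyl member lies 3.3 kcal/mol above that of the isobutyl member.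

What does each transition state look like? Take the bonds one at a time. The varied group sits on C3. The bonds to ask about next are H6-C3 and H6-C6. By bond order is meant the Wiberg bond order in the IAO basis, at B3LYP-D3(BJ)/def2-SVP. The two members are about the same in the mean share of their change in bond order that the three forming and breaking bonds have made, the share of its change in bond order that H6-C3 has made, the share of its change in bond order that H6-C6 has made and the synchronicity, all at the transition state. Within each member, how do H6-C3 and H6-C6 stand? H6-C6 and H6-C3 are about equally far along at the transition state of the 2-chlorophenyl member, and H6-C6 and H6-C3 are about equally far along at the transition state of the isobutyl member.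

Now C1-S2, the bond whose loss frees ethylene. The share of its change in bond order that C1-S2 has made at the transition state of the isobutyl member, 51%, is smaller than that at the transition state of the 2-chlorophenyl member, 57%. Set it against the two bonds to H6 in each member. C1-S2 is further along than H6-C3 at the transition state of the 2-chlorophenyl member, and at the transition state of the 2-chlorophenyl member, H6-C6 is less advanced than C1-S2. At the transition state of the isobutyl member, C1-S2 is further along than H6-C3, and at the transition state of the isobutyl member, H6-C6 is less advanced than C1-S2.

Where does the step end? The reaction energy in electronic energy between the separate, relaxed molecules of the two sides at ωB97M-V/def2-TZVP//B3LYP-D3(BJ)/def2-SVP in the gas phase for the 2-chlorophenyl member, -18.5 kcal/mol, is higher than that for the isobutyl member, -25.9 kcal/mol.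

And how far does the effect hang on the method? The barrier in electronic energy above the reactant at its lowest located minimum at B3LYP-D3(BJ)/def2-SVP in the gas phase for the isobutyl member, 10.9 kcal/mol, is lower than that for the 2-chlorophenyl member, 13.6 kcal/mol.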